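`C[C:3](C)(C(=O)C(F)(F)F)[C:7](=O)[N:4]=[N+:9]=[N-:8]>>C[C:3](C)(C(=O)C(F)(F)F)[N:4]=[C:7]=O.[N:9]#[N:8]`

`CC(C)(C)[C:3](C)(C)[C:7](=O)[N:4]=[N+:9]=[N-:8]>>CC(C)(C)[C:3](C)(C)[N:4]=[C:7]=O.[N:9]#[N:8]`

One class holds both reactions shown: taken from left to right as drawn, either one is a Curtius rearrangement.

One group separates the two reactions: the trifluoroacetyl member carries a trifluoroacetyl group on C3, and the tert-butyl member carries a tert-butyl group there. On the left-hand side of each reaction stands a single molecule, an acyl azide. In it, C3 is bonded to the carbonyl carbon C7, and C7 is bonded to N4 of the azide chain N4, N9, N8. On the right-hand side stand two molecules, an isocyanate and a molecule of nitrogen. The isocyanate has a bond that the azide lacks: C3-N4 forms. Two bonds are gone: C3-C7 breaks, and N4-N9 breaks. C7-N4, drawn single on the left-hand side, rises to a double bond, which gives the isocyanate its chain of N4, C7 and oxygen. N9-N8, drawn double on the left-hand side, is triple on the right-hand side, in the molecule of nitrogen. On both sides the changed group sits directly on C3, an atom whose bonds change: on the left-hand side C3 also holds C7, and on the right-hand side it holds N4 in its place.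

Lower means more negative or less positive, and a lower member is named only where the two differ by more than 1.0 kcal/mol; the reaction energies compared come from the single level B3LYP-D3(BJ)/def2-SVP, for the gas phase; structures are not part of the comparison: reactants and products are those of B3LYP-D3(BJ)/def2-SVP, and so are the harmonic frequencies; one definition serves both members: right-hand side less left-hand side, taken between the separate, relaxed molecules of the two sides; free energy is meant at 298.15 K, with each molecule as an ideal gas at 1 atm; where one molecule becomes two, vibration is traded for the free motion of a further molecule, and the entropy so gained puts the reaction energy in free energy below the electronic one.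

The trifluoroacetyl member's reaction energy in electronic energy amounts to -44.2 kcal/mol, the tert-butyl member's to -47.4 kcal/mol: a difference of 3.2 kcal/mol, and the tert-butyl member lies lower.

In free energy the trifluoroacetyl member shows a reaction energy of -56.7 kcal/mol, the tert-butyl member one of -62.0 kcal/mol, so that the tert-butyl member lies 5.3 kcal/mol lower.

Subtracting the trifluoroacetyl member's reaction energy from the tert-butyl member's gives the energy of a formal exchange: the tert-butyl member's reaction forwards, the trifluoroacetyl member's backwards.

The trifluoroacetyl member's reaction energy shifts by -12.5 kcal/mol between electronic energy and free energy; the tert-butyl member's shifts by -14.6 kcal/mol; the difference reads -3.2 kcal/mol in electronic energy and -5.3 kcal/mol in free energy and so changes by 2.1 kcal/mol.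

The count for this class covers 297 pairs built from 203 reactions: signs aside, the median is 12.7 kcal/mol for a reaction energy's shift and 0.4 kcal/mol for a difference's change, and 0.8 kcal/mol bounds the change in eight pairs out of ten; ranking is possible in electronic energy for 148 pairs: in free energy the ranking comes out the same in 126, opposite in none, too close to call in 22; this pair is part of that count.

If the pair is a new one of this class, carry the difference in electronic energy over unchanged; eight times out of ten the difference in free energy lies within 0.8 kcal/mol of that; of the 148 ranked pairs the ranking survives in 126; the 0.4 kcal/mol of a difference compares with 12.7 kcal/mol for a reaction energy on its own: at least double; whether the harmonic treatment is right in itself, these counts do not say.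

The rule, applied to this pair, misses by 2.1 kcal/mol, outside the 0.8 kcal/mol allowed; in electronic energy as in free energy, the lower reaction energy belongs to the tert-butyl member.

How often such an estimate holds was counted on some computed cases of the class; for further cases it may hold less often.

B3LYP-D3(BJ)/def2-SVP puts the electronic reaction energies too high: on the same geometries ωB97M-V/def2-TZVP gives -53.8 kcal/mol for the trifluoroacetyl member and -56.7 kcal/mol for the tert-butyl member.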